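The ring of atoms in which the bonds change at the saddle point of `N#Cc1cccc([N:7]=[N+:5]=[N-:3])c1.c1cc([C:2]#[CH:6])co1>>N#Cc1cccc(-[n:7]2[n:5][n:3][cH:6][c:2]2-c2ccoc2)c1` has five members: N7, N5, N3, C6 and C2. N7 is the azide nitrogen that carries the benzene ring with its cyano group, and N3 is the terminal azide nitrogen. C2 is the alkyne carbon that carries the furan ring, and C6 is the alkyne carbon that carries hydrogen. Two bonds form, N7-C2 and N3-C6, and the product holds a new ring of three nitrogens and two carbons, with the cyano-bearing benzene ring on N7 and the furan ring on the neighbouring C2. The step drawn here, read from left to right, is a 1,3-dipolar cycloaddition of an azide to an alkyne.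

The saddle point and the minima on both sides were optimised at B3LYP-D3(BJ)/def2-SVP, and every other level named below is a single point on those structures. How high is the barrier at the optimisation level? What do the other levels give for this saddle point, and how far does each stand from the optimisation level? What do the same levels give for the reaction energy?

The setting, unless another is named: electronic energy, B3LYP-D3(BJ)/def2-SVP, the gas phase, with a barrier measured from the separated molecules. In the calculation, the optimisation level itself comes to an 11.5 kcal/mol barrier at B3LYP-D3(BJ)/def2-SVP in the gas phase, in electronic energy, above the separated molecules. Among the single points, the one that keeps the basis set of the optimisation gives a 20.9 kcal/mol barrier at B3LYP/def2-SVP//B3LYP-D3(BJ)/def2-SVP in the gas phase, in electronic energy, above the separated molecules. A change of basis set gives a 15.0 kcal/mol barrier at B3LYP-D3(BJ)/def2-TZVP//B3LYP-D3(BJ)/def2-SVP in the gas phase, in electronic energy, above the separated molecules. With that basis set kept, a second functional gives a 14.6 kcal/mol barrier at PBE0-D3(BJ)/def2-TZVP//B3LYP-D3(BJ)/def2-SVP in the gas phase, in electronic energy, above the separated molecules. A third functional on that basis set yields a 19.9 kcal/mol barrier at ωB97X-D/def2-TZVP//B3LYP-D3(BJ)/def2-SVP in the gas phase, in electronic energy, above the separated molecules.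

Now the reaction energies, in the same order of levels. The optimisation level has a -69.6 kcal/mol reaction energy at B3LYP-D3(BJ)/def2-SVP in the gas phase, in electronic energy, between the separate, relaxed molecules of the two sides. The single point on its basis set has a -61.2 kcal/mol reaction energy at B3LYP/def2-SVP//B3LYP-D3(BJ)/def2-SVP in the gas phase, in electronic energy, between the separate, relaxed molecules of the two sides. The change of basis set gives a -62.5 kcal/mol reaction energy at B3LYP-D3(BJ)/def2-TZVP//B3LYP-D3(BJ)/def2-SVP in the gas phase, in electronic energy, between the separate, relaxed molecules of the two sides. The second functional gives a -73.1 kcal/mol reaction energy at PBE0-D3(BJ)/def2-TZVP//B3LYP-D3(BJ)/def2-SVP in the gas phase, in electronic energy, between the separate, relaxed molecules of the two sides. The third gives a -69.6 kcal/mol reaction energy at ωB97X-D/def2-TZVP//B3LYP-D3(BJ)/def2-SVP in the gas phase, in electronic energy, between the separate, relaxed molecules of the two sides.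

Each barrier can now be set beside the one at the optimisation level, again in the same order. Beginning with the single point that keeps the basis set, from B3LYP-D3(BJ)/def2-SVP to B3LYP/def2-SVP//B3LYP-D3(BJ)/def2-SVP the barrier, counted from the separated molecules, rises by 9.4 kcal/mol; both barriers are in electronic energy in the gas phase. Next, from B3LYP-D3(BJ)/def2-SVP to B3LYP-D3(BJ)/def2-TZVP//B3LYP-D3(BJ)/def2-SVP the barrier, counted from the separated molecules, rises by 3.5 kcal/mol; both barriers are in electronic energy in the gas phase. For the second functional, from B3LYP-D3(BJ)/def2-SVP to PBE0-D3(BJ)/def2-TZVP//B3LYP-D3(BJ)/def2-SVP the barrier, counted from the separated molecules, rises by 3.1 kcal/mol; both barriers are in electronic energy in the gas phase. For the third, from B3LYP-D3(BJ)/def2-SVP to ωB97X-D/def2-TZVP//B3LYP-D3(BJ)/def2-SVP the barrier, counted from the separated molecules, rises by 8.4 kcal/mol; both barriers are in electronic energy in the gas phase.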